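Student: How does the imine nitrogen of `C=C=CC(N)N=C` close a four-membered ring onto the allene, and where on the way does the energy peak?

Start with the drawing, `C=[N:9]C(N)[CH:4]=[C:2]=[CH2:1]`. N9 is an imine nitrogen: it carries a double bond to a terminal methylene group and a single bond to a saturated carbon. That saturated carbon bears an amino group and is also joined to C4. C4 is one end of the allene, C2 is its central carbon, and C1 is the terminal methylene end. Counting round, N9, the amino-bearing carbon, C4 and C2 are four atoms in a row, so a link between the two ends closes a ring of four atoms. In the product, `C=[N+:9]1[C@@H](N)[CH-:4][C:2]1=[CH2:1]`, N9-C2 forms, N9 is drawn with a positive formal charge and C4 with a negative one, and C1 stays outside the ring as a methylene group on C2. The drawing also has C4-C2 drop to a single bond.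

What would one expect from these structures alone? The forecaster reasoned that the lone pair on N9 attacks C2 and that the allene must be distorted while the charges separate. It reasoned that a small ring holding two atoms with double bonds pointing out of the ring should be costly. It also thought that charges created with nothing around to stabilise them should add to the cost, and that the carbanion at C4 would get only limited help from the neighbouring methylene. The forecaster concluded that the barrier should be large. The forecaster judged the product to be high in energy, so it expected the transition state to look like that product. It pictured ring closure, allene distortion and charge build-up as going over one saddle point.

Now follow the path. Two conventions are needed: the level is B3LYP-D3(BJ)/def2-SVP in the gas phase and the energies are given in electronic energy, unless something else is named; a barrier is counted from the minimum at the reactant end of the path. Also, the bond orders are of Wiberg's kind, in the IAO basis and the charges are IAO charges.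

The thing to watch is the distance between N9 and C2 and the bond order that goes with it. At the top of the profile the calculation gives this situation: at 65% of the stretch of the path in which the bonds change the electronic energy at B3LYP-D3(BJ)/def2-SVP in the gas phase is 39.1 kcal/mol above the minimum at the reactant end of the path, with N9-C2 at 1.75 Å (bond order 0.59). As to where the saddle point lies, the transition state comes at 65% of the stretch of the path in which the bonds change. On its position, the blind forecast that the transition state would be late holds: judged by how far the bond changes have come, the transition state is late.

Next look close to the product end, where the ring is practically closed: at 97% of the stretch of the path in which the bonds change the electronic energy at B3LYP-D3(BJ)/def2-SVP in the gas phase is 32.4 kcal/mol above the minimum at the reactant end of the path, with N9-C2 at 1.52 Å (bond order 0.91). On the form of the profile between the two ends, the blind forecast that the path would run in one stage holds: the path runs in one stage.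

That leaves the height. For the climb the calculation gives a 39.1 kcal/mol barrier in electronic energy above the minimum at the reactant end of the path at B3LYP-D3(BJ)/def2-SVP in the gas phase. With single-point energies on the same geometries the calculation gives a 43.1 kcal/mol barrier in electronic energy above the minimum at the reactant end of the path at ωB97M-V/def2-TZVP//B3LYP-D3(BJ)/def2-SVP in the gas phase. As for the number put forward beforehand, the blind forecast of 38.0 kcal/mol for the barrier in electronic energy above the minimum at the reactant end of the path at B3LYP-D3(BJ)/def2-SVP in the gas phase came out 1.1 kcal/mol too low, which counts as a hit.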